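`O=[C:5]1[O:9][CH2:2][CH:7]=[CH:6][C@H:3]1C1CC1>>O=[C:5]=[O:9].C1CC1/[CH:3]=[CH:6]/[CH:7]=[CH2:2]`

`O=[C:5]1[O:9][CH2:2][CH:7]=[CH:6][C@@H:3]1c1ccncc1>>O=[C:5]=[O:9].c1cc(/[CH:3]=[CH:6]/[CH:7]=[CH2:2])ccn1`

The two reactions shown share their class: either one, taken from left to right as drawn, is a retro-hetero-Diels-Alder loss of carbon dioxide from a 3,6-dihydro-2-pyranone to a diene.

What stays the same in the cyclopropyl member and the 4-pyridyl member is the ring on the left-hand side and the set of bonds that change. Each left-hand side is one molecule: a six-membered ring of C5, O9, C2, C7, C6 and C3, with C5 the carbonyl carbon, O9 the ring oxygen, C2 a methylene carbon, and a double bond between C6 and C7. Each right-hand side is two molecules: carbon dioxide, built from C5, O9 and the carbonyl oxygen, and an open-chain diene running C3, C6, C7, C2. Two ring bonds break, C3-C5 and C2-O9, and the ring is gone. O9-C5 rises to a double bond in the carbon dioxide. C3-C6 rises to a double bond, and so does C7-C2. C6-C7 drops to a single bond. The one group changed is the substituent on C3: a cyclopropyl group in the cyclopropyl member, a 4-pyridyl group in the 4-pyridyl member. On the left-hand side it sits directly on C3, an atom whose bonds change. On the right-hand side it is still on C3, now a terminal carbon of the diene, at the opposite end of the chain from C2.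

Lower means further towards the negative; at 1.0 kcal/mol or less apart, two reaction energies are too close to call; the four numbers rest on the structures optimised at B3LYP-D3(BJ)/def2-SVP; one definition serves both members: right-hand side less left-hand side, taken between the separate, relaxed molecules of the two sides; the reaction energies compared are electronic ones, for the gas phase.

The cyclopropyl member has a reaction energy of -8.2 kcal/mol at B3LYP/def2-SVP, the 4-pyridyl member one of -11.8 kcal/mol; the two differ by 3.6 kcal/mol, with the 4-pyridyl member the lower.

At B3LYP-D3(BJ)/def2-SVP the reaction energy of the cyclopropyl member is -2.4 kcal/mol and that of the 4-pyridyl member -5.1 kcal/mol; the difference comes to 2.7 kcal/mol, and the lower value belongs to the 4-pyridyl member.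

On paper, the 4-pyridyl member's reaction forwards and the cyclopropyl member's backwards add up to an exchange, whose energy is the 4-pyridyl member's reaction energy less the cyclopropyl member's.

Between B3LYP/def2-SVP and B3LYP-D3(BJ)/def2-SVP the shifts in reaction energy are +5.8 kcal/mol for the cyclopropyl member, +6.7 kcal/mol for the 4-pyridyl member: the difference goes from -3.6 kcal/mol to -2.7 kcal/mol, a change of 0.9 kcal/mol.

In this class, where 387 pairs of 306 reactions are counted, this change of level shifts a reaction energy by 4.5 kcal/mol and the difference within a pair by 0.4 kcal/mol, median sizes; in eight pairs out of ten the difference changes by at most 0.9 kcal/mol; a lower member is named at B3LYP/def2-SVP in 276 pairs; at B3LYP-D3(BJ)/def2-SVP that member stays lower in 258, gives way in none, and the call is too close in 18; this pair is part of that count.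

Looking ahead to the next pair of this class, the difference at B3LYP/def2-SVP is kept as the estimate at B3LYP-D3(BJ)/def2-SVP, with 0.9 kcal/mol either way covering eight cases out of ten; in 258 of the 276 ranked pairs the lower member stays the same; single reaction energies are shifted at least twice as much, 4.5 kcal/mol against 0.4 kcal/mol in the median; agreement between the two settings is counted; the accuracy of either level is a separate matter.

In this pair the difference changes by 0.9 kcal/mol, within the rule's 0.9 kcal/mol; the 4-pyridyl member stays the lower member, at B3LYP/def2-SVP and at B3LYP-D3(BJ)/def2-SVP.

How often such an estimate holds was counted on some computed cases of the class; for further cases it may hold less often.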